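On seeing `COC(=O)[CH:2]=[N+:3]=[N-:1].CC(C)[C:9]#[CH:6]>>COC(=O)[C@@H:2]1[N:3]=[N:1][C:9](C(C)C)=[CH:6]1`, a forecaster would look at once to the ester group on C2 and the isopropyl group on C9. The step drawn here, read from left to right, is a 1,3-dipolar cycloaddition of a diazo compound to an alkyne. Partner A is `COC(=O)[CH:2]=[N+:3]=[N-:1]`, which bears N1, C2 and N3, and partner B is `[CH:6]#[C:9]C(C)C`, which bears C6 and C9. Two bonds must form, C2-C6 and N1-C9, and the drawn product is a five-membered ring of C2, N3, N1, C9 and C6. C2-N3 drops to a single bond, and the triple bond C6-C9 ends as a double bond in that ring.

The forecaster reasoned that the ester group would lower the filled orbital of partner A and make it a weaker donor. It reasoned that the isopropyl group would raise the empty orbital of partner B. The forecaster expected both effects to push the barrier above that of the same reaction without these groups. The forecaster reasoned that C2 would be the nucleophilic end of partner A and that C6 would be the accessible end of partner B. It expected C2-C6 to be the shorter forming bond at the transition state. It expected N1-C9 to stay longer, with a less nucleophilic nitrogen reaching for the substituted carbon. The forecaster pictured both bonds still distant from their final lengths and the alkyne only partly bent. The transition state should therefore sit in the middle of the path, central and near neither end.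

The calculation follows the two partners from complex to ring, and along the path the bonds change in one stage. Start with the carbon side of the closing ring, where the optimised structure has C2-C6 measuring 2.21 Å at the transition state. The forecast of 2.24 Å for C2-C6 is 0.03 Å longer than the calculated value and counts as a hit. Across the ring on the nitrogen side, the same structure has N1-C9 measuring 2.28 Å. The forecast of 2.48 Å for N1-C9 is 0.20 Å longer than the calculated value. The finished ring has C2-C6 measuring 1.49 Å at the product end of the path and N1-C9 measuring 1.44 Å.

How far have the bonds come by the top of the climb? Here bond orders are Wiberg bond orders in the IAO basis and charges are IAO charges, at B3LYP-D3(BJ)/def2-SVP. The pair of new bonds compares directly: the bond order of C2-C6 at the transition state, 0.31, and that of N1-C9, 0.27, are about the same. The bonds already present in the partners stand as C2-N3 with a bond order of 1.25 at the transition state, C6-C9 with a bond order of 2.53 and N3-N1 with a bond order of 2.30. Taken bond by bond, C2-C6 has made 31% of its change in bond order, and N1-C9 has made 25% of its change in bond order. On average the two forming bonds stand at 28% of their change in bond order, alongside a synchronicity of 0.90 at the transition state. The blind forecast that the transition state would be central does not hold: the transition state is early.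

Next come the frontier orbitals of the two partners. The gap from the HOMO of partner B to the LUMO of partner A at B3LYP-D3(BJ)/def2-SVP, 5.2 eV, is smaller than the gap from the HOMO of partner A to the LUMO of partner B at B3LYP-D3(BJ)/def2-SVP, 7.9 eV.

What does it cost to bring the partners into this shape? Unless something else is named, barriers are counted from the complex of the two partners and given in electronic energy with zero-point energy, in the gas phase, at ωB97M-V/def2-TZVP//B3LYP-D3(BJ)/def2-SVP. Partner by partner, the electronic distortion energy of partner B at B3LYP-D3(BJ)/def2-SVP in the gas phase, 9.2 kcal/mol, is smaller than that of partner A, 21.3 kcal/mol. Set against each other, the 21.3 kcal/mol of electronic energy to distort partner A, the 9.2 kcal/mol of electronic energy to distort partner B and the electronic interaction energy of -15.2 kcal/mol between them add up to the barrier of 15.3 kcal/mol in electronic energy above the separated molecules at B3LYP-D3(BJ)/def2-SVP in the gas phase. For the whole step, the calculation arrives at a reaction energy of -40.7 kcal/mol at ωB97M-V/def2-TZVP//B3LYP-D3(BJ)/def2-SVP in the gas phase, in electronic energy with zero-point energy, between the minima at the two ends of the path. The figure to plan around is a 23.9 kcal/mol barrier at ωB97M-V/def2-TZVP//B3LYP-D3(BJ)/def2-SVP in the gas phase, in electronic energy with zero-point energy, above the complex of the two partners. The blind forecast of 17.5 kcal/mol for the barrier in electronic energy with zero-point energy above the complex of the two partners at ωB97M-V/def2-TZVP//B3LYP-D3(BJ)/def2-SVP in the gas phase lies 6.4 kcal/mol under the calculated value.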